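`COC(=O)[C:5]#[N+:8][N-:3]C.CC(=O)OCC[C:4]#[CH:1]`

Five atoms make up the ring in which the bonds change: C5, N8 and N3 from one molecule, C4 and C1 from the other. The reaction as drawn is `COC(=O)[C:5]#[N+:8][N-:3]C.CC(=O)OCC[C:4]#[CH:1]>>COC(=O)[c:5]1[n:8][n:3](C)[c:4](CCOC(C)=O)[cH:1]1`. The step drawn here, read from left to right, is a 1,3-dipolar cycloaddition of a nitrile imine to an alkyne.

In `C[N-:3][N+:8]#[C:5]C(=O)OC` the carbon C5 carries the methyl ester group and is joined by a triple bond to N8. N8 bears the positive formal charge and is joined to N3, which bears the negative formal charge and a methyl group. In `[CH:1]#[C:4]CCOC(C)=O` the triple bond runs between C4 and C1. C1 is the terminal carbon and carries a hydrogen, while C4 carries a two-carbon chain that ends in an acetate group. In `COC(=O)[c:5]1[cH:1][c:4](CCOC(C)=O)[n:3](C)[n:8]1` the five atoms form one ring, with the ester group on C5, the methyl group on N3 and the chain on C4. Two bonds form, C5-C1 and N3-C4, and each joins an end of the three-atom unit C5, N8, N3 to an end of the alkyne.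

What stands open is the height of the barrier, the place of the transition state and the order in which the two new bonds change. The setting, unless another is named: electronic energy, B3LYP-D3(BJ)/def2-SVP, the gas phase, with a barrier measured from the complex of the two partners. The bond orders are of Wiberg's kind, in the IAO basis. The distances to watch are those between C5 and C1 and between N3 and C4. At 1% of the stretch of the path in which the bonds change, the electronic energy at B3LYP-D3(BJ)/def2-SVP in the gas phase is 7.8 kcal/mol above the complex of the two partners, with C5-C1 at 2.49 Å (bond order 0.09), N3-C4 at 2.78 Å (0.05).

Where on the path does the transition state lie? The transition state comes at 17% of the stretch of the path in which the bonds change.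

How high does it stand? The calculation finds a barrier of 10.0 kcal/mol at B3LYP-D3(BJ)/def2-SVP in the gas phase, in electronic energy, above the complex of the two partners. Beside it stands a barrier of 13.1 kcal/mol at ωB97M-V/def2-TZVP//B3LYP-D3(BJ)/def2-SVP in the gas phase, in electronic energy, above the complex of the two partners.

How far have the two forming bonds moved at that point? At the transition state the two forming bonds stand, on average, at 14% of their change in bond order; under 40% counts as early and over 60% as late, so it is early; the per cent of the stretch measures something else, the place on the way.

The ring closes through C5-C1 and N3-C4. Do these two bonds change together or one after the other? Along the path N3-C4 lags behind C5-C1. C5-C1 reaches half of its change at 36% of the stretch of the path in which the bonds change, and N3-C4 reaches half of its change at 61% of that stretch. The path runs in one stage.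

The next place to look is again the pair C5 and C1 and the pair N3 and C4. At 74% of the stretch of the path in which the bonds change, the electronic energy at B3LYP-D3(BJ)/def2-SVP in the gas phase is 46.1 kcal/mol below the complex of the two partners, with C5-C1 at 1.47 Å (bond order 1.13), N3-C4 at 1.95 Å (0.79). At 74% of that stretch the path is not yet at its end: the energy there lies 60.4 kcal/mol above the minimum at the product end of the path. The step as a whole has a reaction energy of -106.5 kcal/mol at B3LYP-D3(BJ)/def2-SVP in the gas phase, in electronic energy, between the minima at the two ends of the path.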